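What barrier does this step have at each of two levels of theory, where does it stand among the steps of its class, and what is to be allowed for on a next step of that class? In `C/[C:1](N)=[CH:2]/[C:8](O)=[C:7](\C)N>>C[C@@:1]1(N)[CH:2]=[C:8](O)[C@:7]1(C)N`, C1 bears an amino group and a methyl group, its neighbour C2 bears one hydrogen, C8 bears a hydroxyl group, and C7 bears an amino group and a methyl group. A class here gathers steps in which the same bonds change; in this step a carbon-carbon bond forms, a carbon-carbon single bond becomes a double bond and two carbon-carbon double bonds become single bonds; its fellow members are steps that start from one molecule, from a public data set, recomputed here. In the steps of one class the same bonds change and the same ones share an atom; the members have at most 10 non-hydrogen atoms. The reactant is an open-chain diene: its double bonds lie between C1 and C2 and between C8 and C7, and C8-C2 is the single bond that links them. C1 and C7 are the two ends of this chain of four carbons, and neither carries a hydrogen. C7-C1 forms between these ends. C1-C2 drops to a single bond, C8-C7 drops to a single bond, and C8-C2 rises to a double bond. At the saddle point the reacting atoms form a ring of four atoms. The product is a cyclobutene: its new four-membered ring has C1 and C7 as stereocentres, each with its amino and methyl groups, and the hydroxyl group of C8 now stands on the ring double bond. Geometries from B3LYP-D3(BJ)/def2-SVP; on them electronic energies in the gas phase, barriers from the minimum at the reactant end of the path. At B3LYP-D3(BJ)/def2-SVP this step's barrier is 48.4 kcal/mol, at ωB97M-V/def2-TZVP 48.9 kcal/mol: a move by +0.5 kcal/mol. The 388 steps of its class computed alike show +1.2 kcal/mol in the median for that change, eight of ten between -0.1 kcal/mol and +2.5 kcal/mol: this step lies inside that span. Here the allowance outweighs the class's median move, +1.2 kcal/mol; what carries over to a next step computed alike is the barrier at B3LYP-D3(BJ)/def2-SVP plus the class's median, with an allowance of 1.3 kcal/mol, as an estimate of the barrier at ωB97M-V/def2-TZVP: eight of ten or more of the counted steps lay inside. If nothing is added, this step's barrier at B3LYP-D3(BJ)/def2-SVP is 0.5 kcal/mol off the one at ωB97M-V/def2-TZVP; adding the median gives 49.6 kcal/mol and leaves 0.7 kcal/mol: within the allowance; here the barrier at B3LYP-D3(BJ)/def2-SVP taken as it is lies nearer than the sum. This step is itself among the 388 steps counted.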